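What has to happen to the bonds in `C[CH2:1][CH2:7][NH2:5].[H]/[N:3]=[CH:9]/ON>>[NH:5]=[CH2:7].C[CH2:1][CH:9](ON)[NH2:3]`, and how high is the barrier of this step?

Two bonds have to be made, C1-C9 and H5-N3, and two have to be broken, C7-C1 and N5-H5. In this step, as in every member of its class, a carbon-carbon bond forms, a hydrogen-nitrogen bond forms, a carbon-carbon bond breaks, a hydrogen-nitrogen bond breaks, a carbon-nitrogen single bond becomes a double bond and a carbon-nitrogen double bond becomes a single bond; the members are steps that start from two molecules, all from a public data set and recomputed here. Membership goes by the changing bonds and by which of them share an atom, not by what else the molecules bear; the largest member has 10 non-hydrogen atoms.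

Let us take the two molecules one at a time. One molecule, `C[CH2:1][CH2:7][NH2:5]`, is propylamine, a chain of three carbons that ends in an amino group. C7 is the carbon joined to the nitrogen N5, and it bears two hydrogens as well as C1. C1 is the middle carbon of the chain, and it bears a methyl group and two hydrogens. N5 bears two hydrogens, and H5 is one of them.

The other molecule, `[H]/[N:3]=[CH:9]/ON`, is an imine. Its nitrogen N3 bears one hydrogen and is double-bonded to C9. C9 bears one hydrogen and an oxygen, and that oxygen carries an amino group.

In this step C7-N5 rises to a double bond, and C9-N3 drops to a single bond. At the saddle point the reacting atoms form a ring of six atoms: C1, C7, N5, H5, N3 and C9.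

One product, `[NH:5]=[CH2:7]`, is methanimine, in which N5 keeps one hydrogen and C7 has two. In the other, `C[CH2:1][CH:9](ON)[NH2:3]`, C9 bears a new ethyl group, and N3 is now an amino nitrogen that carries the former H5.

In this class two molecules meet at the saddle point; level, geometries and harmonic frequencies: B3LYP-D3(BJ)/def2-SVP; ideal gases, 298.15 K, 1 atm each; barriers count from the separated molecules. A free energy of activation holds more than the electronic barrier: the changes in zero-point energy and thermal enthalpy, and the entropy change times minus the temperature. In electronic energy the barrier is 76.4 kcal/mol, in free energy 84.5 kcal/mol: this step's correction comes to +8.1 kcal/mol. By itself the entropy term is +11.6 kcal/mol: two molecules that moved freely are one unit at the saddle point, and that motion is now vibration. 91 steps of the class are counted: their median correction is +10.5 kcal/mol, and four of five run from +8.4 kcal/mol to +11.7 kcal/mol; this step's correction lies under that range. An estimate for a further step of the class: its electronic barrier and 10.5 kcal/mol on top, give or take 2.1 kcal/mol; at least four counted steps in five bear that out. Applied here the rule yields 86.9 kcal/mol, the calculation 84.5 kcal/mol; that leaves 2.4 kcal/mol, which is outside the margin. With the geometries unchanged, a better level, ωB97M-V/def2-TZVP, gives this step an electronic barrier of 88.6 kcal/mol.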